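`N/[C:5](O)=[C:8](\N)[CH:6]=[O:9]`

Question: what does exchanging the amino group on C5 for a methyl group do to the barrier of this four-membered ring closure, and what differs at the two transition states?

Begin with the drawn structures. The amino member is `N/[C:5](O)=[C:8](\N)[CH:6]=[O:9]` and the methyl member is `C/[C:5](O)=[C:8](\N)[CH:6]=[O:9]`. In both, C5 carries a hydroxyl group and the varied group, C8 carries an amino group, and C6 is the carbon of the formyl group whose oxygen is O9. The reaction is `N/[C:5](O)=[C:8](\N)[CH:6]=[O:9]>>N[C:5]1(O)[O:9][CH:6]=[C:8]1N`. The bond C5-O9 forms and closes a ring of four atoms, C5, C8, C6 and O9. The bond C5-C8 drops to a single bond, C8-C6 rises to a double bond, and C6-O9 drops to a single bond. The varied group sits directly on C5, an atom that receives the new bond.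

From the structures alone the forecaster reasoned that the effect would lie in the open reactant. It reasoned that an amino group beside the hydroxyl on C5 would push electron density through C8 toward the formyl group and would stabilise the open form. The forecaster thought that this stabilisation would be switched off once C5 becomes saturated. The methyl group was expected to give the open form no such support, so its climb should be the shorter one, by a moderate margin. The forecaster argued that any comfort the amino group might lend to positive character at C5 would be outweighed.

A word on conventions: unless something else is named, an energy here is an electronic energy at ωB97M-V/def2-TZVP on geometries from B3LYP-D3(BJ)/def2-SVP in the gas phase, and a barrier is counted from the minimum at the reactant end of the path. For the two barriers the calculation gives that the barrier in electronic energy above the minimum at the reactant end of the path at ωB97M-V/def2-TZVP//B3LYP-D3(BJ)/def2-SVP in the gas phase of the amino member lies 4.6 kcal/mol below that of the methyl member. On the order of the two barriers: the blind forecast that the methyl member would have the lower barrier does not hold: the barrier in electronic energy above the minimum at the reactant end of the path at ωB97M-V/def2-TZVP//B3LYP-D3(BJ)/def2-SVP in the gas phase for the amino member, 47.7 kcal/mol, is lower than that for the methyl member, 52.3 kcal/mol. On the size of the gap: the blind forecast of 4.0 kcal/mol for the gap by which the methyl member would lie below the other, both barriers taken in electronic energy above the minimum at the reactant end of the path at ωB97M-V/def2-TZVP//B3LYP-D3(BJ)/def2-SVP in the gas phase, came out 8.6 kcal/mol too large.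

Now the end point of the step. The calculation gives that the reaction energy in electronic energy between the minima at the two ends of the path at ωB97M-V/def2-TZVP//B3LYP-D3(BJ)/def2-SVP in the gas phase for the methyl member, 30.7 kcal/mol, is lower than that for the amino member, 41.4 kcal/mol.

Next the transition states, starting with the bond at the substituted carbon. Here bond orders are Wiberg bond orders in the IAO basis, at B3LYP-D3(BJ)/def2-SVP. For the progress of the new bond, the calculation gives that the share of its change in bond order that C5-O9 has made at the transition state of the amino member, 55%, is larger than that at the transition state of the methyl member, 30%. As to position along the path, the transition state of the amino member is central, and the transition state of the methyl member is early. For the same bond, the calculation finds that C5-O9 at the transition state of the methyl member, 2.17 Å, is longer than that bond at the transition state of the amino member, 1.86 Å.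

How does the C5-O9 distance at the transition state go with the barrier in this pair?

In this pair the lower barrier in electronic energy above the minimum at the reactant end of the path at ωB97M-V/def2-TZVP//B3LYP-D3(BJ)/def2-SVP in the gas phase goes with the shorter C5-O9 distance at the transition state.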